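I start with the drawn structures. The hydrogen member is `C/[C:7](O)=[C:9](/C)[CH:8](C)[OH:2]`, the methyl member is `C/[C:7](O)=[C:9](/C)[C:8](C)(C)[OH:2]`. In both, O2 is a hydroxyl oxygen bonded to C8. C8 is joined to C9, and C9 is doubly bonded to C7. C7 bears a methyl group and a hydroxyl group of its own. C9 bears a methyl group. The hydroxyl group has to cross: C8-O2 breaks, C7-O2 forms. In the products, `C/[CH:8]=[C:9](\C)[C:7](C)(O)[OH:2]` and `C[C:8](C)=[C:9](C)[C:7](C)(O)[OH:2]`, C7 bears two hydroxyl groups. The reacting atoms form a ring of four atoms at the transition state.

What is changed? One group on C8, hydrogen against methyl. It sits directly on an atom that gives up a bond.

Now the view from the structures alone. The forecaster pictured a carbon frame with cation-like character at the transition state, which it thought would gather on C8. It reasoned that a further methyl group there should stabilise that charge. It argued that stretching the bond to oxygen would also relieve the packed tertiary alcohol. The forecaster judged the extra methyl group around the four-membered arrangement to be a small counterweight. The methyl member was expected to have the lower barrier, with a clear gap between the two.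

I need energies now, and the level is ωB97M-V/def2-TZVP//B3LYP-D3(BJ)/def2-SVP in the gas phase and the energies are given in electronic energy, unless something else is named; a barrier is counted from the minimum at the reactant end of the path. On which member comes out where, the blind forecast that the methyl member would have the lower barrier does not hold: the barrier in electronic energy above the minimum at the reactant end of the path at ωB97M-V/def2-TZVP//B3LYP-D3(BJ)/def2-SVP in the gas phase for the methyl member, 60.3 kcal/mol, is higher than that for the hydrogen member, 58.6 kcal/mol. Put as one difference, the barrier in electronic energy above the minimum at the reactant end of the path at ωB97M-V/def2-TZVP//B3LYP-D3(BJ)/def2-SVP in the gas phase of the methyl member lies 1.7 kcal/mol above that of the hydrogen member. For the size of the gap, the blind forecast of 4.0 kcal/mol for the gap by which the methyl member would lie below the other, both barriers taken in electronic energy above the minimum at the reactant end of the path at ωB97M-V/def2-TZVP//B3LYP-D3(BJ)/def2-SVP in the gas phase, came out 5.7 kcal/mol too large.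

I go to the transition states. The changed group stands on C8. I ask about C8-O2 at once. In the optimised structures, C8-O2 at the transition state of the hydrogen member, 2.15 Å, is shorter than that bond at the transition state of the methyl member, 2.21 Å. Then I set the two oxygen contacts side by side within each member. In one, C7-O2 at the transition state of the hydrogen member, 2.19 Å, is longer than C8-O2, 2.15 Å. In the other, C7-O2 at the transition state of the methyl member, 2.21 Å, and C8-O2, 2.21 Å, are about the same.

How far has each bond come? For that, the bond orders are of Wiberg's kind, in the IAO basis, at B3LYP-D3(BJ)/def2-SVP. By this count, at the transition state of the hydrogen member, C8-O2 is further along than C7-O2, and at the transition state of the methyl member, C7-O2 is less advanced than C8-O2. Along the path, the transition state is central in both members. Across the pair, the two members are about the same in the C7-O2 distance, the share of its change in bond order that C7-O2 has made and the share of its change in bond order that C8-O2 has made, all at the transition state.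

Where does the step end? The calculation finds that the reaction energy in electronic energy between the minima at the two ends of the path at ωB97M-V/def2-TZVP//B3LYP-D3(BJ)/def2-SVP in the gas phase for the methyl member, -4.6 kcal/mol, is higher than that for the hydrogen member, -6.3 kcal/mol.

Back to the breaking bond. Does the C8-O2 distance at the transition state go along with the barrier here?

In this pair the lower barrier in electronic energy above the minimum at the reactant end of the path at ωB97M-V/def2-TZVP//B3LYP-D3(BJ)/def2-SVP in the gas phase goes with the shorter C8-O2 distance at the transition state.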